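The diene `[CH2:9]=[CH:7][C:5](=[CH2:6])Cl` carries its chlorine on the inner carbon C5, while both of its ends, C6 and C9, are plain methylene groups. The aldehyde `[O:1]=[CH:3]C1CC1` bears a cyclopropyl ring and one hydrogen on the carbonyl carbon C3, and O1 is the carbonyl oxygen. In the step `Cl[C:5]([CH:7]=[CH2:9])=[CH2:6].C1CC1[CH:3]=[O:1]>>Cl[C:5]1=[CH:7][CH2:9][O:1][C@H:3](C2CC2)[CH2:6]1` the bond C6-C3 forms and the bond C9-O1 forms. Within the diene, C6-C5 drops to a single bond, C7-C9 drops to a single bond, and C5-C7 rises to a double bond, on which the chlorine remains. The carbonyl bond C3-O1 drops to a single bond. The product `ClC1=CCO[C@H](C2CC2)C1` is a six-membered cyclic ether with the cyclopropyl group on the carbon next to oxygen. At the transition state the reacting atoms form a ring of six, in the exo arrangement.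

From the structures alone, the forecaster reasoned that a carbonyl group should be a reluctant partner, since its pi bond was thought to be strong. The forecaster judged that neither the chlorine nor the cyclopropyl group would help the two partners to meet. It therefore expected a climb above that of an all-carbon cycloaddition. For the energy of reaction, the forecaster argued that trading two pi bonds for two sigma bonds should release energy, but that the strength of the carbonyl pi bond would reduce the release.

An energy needs its convention: the level is ωB97M-V/def2-TZVP//B3LYP-D3(BJ)/def2-SVP in the gas phase and the energies are given in electronic energy, unless something else is named; a barrier is counted from the separated molecules. For the saddle point the calculation finds a barrier of 28.7 kcal/mol in electronic energy above the separated molecules at ωB97M-V/def2-TZVP//B3LYP-D3(BJ)/def2-SVP in the gas phase. On the height of this climb, the blind forecast of 31.0 kcal/mol for the barrier in electronic energy above the separated molecules at ωB97M-V/def2-TZVP//B3LYP-D3(BJ)/def2-SVP in the gas phase was 2.3 kcal/mol too high. Across the whole step the computed change is a reaction energy of -25.6 kcal/mol in electronic energy between the separate, relaxed molecules of the two sides at ωB97M-V/def2-TZVP//B3LYP-D3(BJ)/def2-SVP in the gas phase. The blind forecast of -20.0 kcal/mol for the reaction energy in electronic energy between the separate, relaxed molecules of the two sides at ωB97M-V/def2-TZVP//B3LYP-D3(BJ)/def2-SVP in the gas phase was 5.6 kcal/mol too high.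

The same saddle point can be counted from another starting point. Before they react, the two partners form a complex, and from there the result is a barrier of 31.6 kcal/mol in electronic energy above the complex of the two partners at ωB97M-V/def2-TZVP//B3LYP-D3(BJ)/def2-SVP in the gas phase. At the level of the geometry itself, counted from the complex of the two partners the barrier in electronic energy at B3LYP-D3(BJ)/def2-SVP in the gas phase is 4.4 kcal/mol higher than counted from the separated molecules. The depth of the complex is no sharp number here: in a double-zeta basis close partners borrow each other's basis functions, and that lowers both the complex and the transition state by a few kcal/mol against the separated molecules.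

What remains is the level of theory applied to fixed geometries. Set side by side, on the geometries optimised at B3LYP-D3(BJ)/def2-SVP, the saddle point's and those of the minima on both sides, the barrier in electronic energy above the separated molecules in the gas phase comes to 24.1 kcal/mol at B3LYP-D3(BJ)/def2-SVP, 26.1 kcal/mol at M06-2X/6-31G(d), 23.6 kcal/mol at PBE0-D3(BJ)/def2-TZVP, 29.4 kcal/mol at ωB97X-D/def2-TZVP and 28.7 kcal/mol at ωB97M-V/def2-TZVP. Against the geometry's own level, going from B3LYP-D3(BJ)/def2-SVP to M06-2X/6-31G(d)//B3LYP-D3(BJ)/def2-SVP, in electronic energy in the gas phase, raises the barrier, counted from the separated molecules, by 2.0 kcal/mol. With the next functional, going from B3LYP-D3(BJ)/def2-SVP to PBE0-D3(BJ)/def2-TZVP//B3LYP-D3(BJ)/def2-SVP, in electronic energy in the gas phase, moves the barrier, counted from the separated molecules, by 0.6 kcal/mol, which counts as about the same. Finally, going from B3LYP-D3(BJ)/def2-SVP to ωB97X-D/def2-TZVP//B3LYP-D3(BJ)/def2-SVP, in electronic energy in the gas phase, raises the barrier, counted from the separated molecules, by 5.3 kcal/mol.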